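`[CH:9]#[N+:5][CH2-:1].CC(C)(C)OC[C:7]#[CH:2]>>CC(C)(C)OC[C:7]1=[CH:2][CH2:1][N:5]=[CH:9]1`

`[CH:9]#[N+:5][CH2-:1].c1ccc(CC[C:7]#[CH:2])cc1>>c1ccc(CC[C:7]2=[CH:2][CH2:1][N:5]=[CH:9]2)cc1`

The two reactions shown share their class: either one, taken from left to right as drawn, is a 1,3-dipolar cycloaddition of a nitrile ylide to an alkyne.

The nitrile ylide is the same partner in the tert-butoxy member and the benzyl member: C9 at one end, triple-bonded to a positively charged N5, and N5 single-bonded to C1, a negatively charged methylene end. The other partner on each left-hand side is a terminal alkyne, with C7 as its inner carbon and C2 as its end carbon, which carries a hydrogen. Each right-hand side is a single molecule with a five-membered ring made of C7, C2, C1, N5 and C9, and the formal charges are gone. Two bonds form, C9-C7 and C1-C2. C7-C2 is a triple bond on the left and a double bond on the right, and the carbon-nitrogen triple bond of the ylide likewise appears as a double bond in the ring.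

One group separates the members. On the left, C7 carries a methylene carbon, and that carbon bears the tert-butoxy group, through its oxygen, in one member and the benzyl group in the other. On the right, that methylene stands outside the ring on C7, with the group still one carbon away from C7.

The same structures, those optimised in the gas phase, are used in both media; neither the kind of energy nor the level changes: each number is an electronic reaction energy at B3LYP-D3(BJ)/def2-SVP; lower means more negative or less positive, and a lower member is named only where the two differ by more than 1.0 kcal/mol; both reaction energies are defined alike: the difference between the separate, relaxed molecules of the two sides, with the left-hand side subtracted.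

For the reaction energy in the gas phase the calculation returns -94.1 kcal/mol for the tert-butoxy member and -92.8 kcal/mol for the benzyl member; the difference comes to 1.3 kcal/mol, and the lower value belongs to the tert-butoxy member.

The tert-butoxy member has a reaction energy of -93.3 kcal/mol in a conductor-like polarizable continuum model of toluene, the benzyl member one of -91.9 kcal/mol, so that the tert-butoxy member lies 1.4 kcal/mol lower.

The difference, the benzyl member's reaction energy less the tert-butoxy member's, is itself a reaction energy: that of a formal exchange, the benzyl member's reaction run forwards and the tert-butoxy member's run backwards.

From the gas phase to the conductor-like model of toluene, +0.8 kcal/mol is the shift of the tert-butoxy member's reaction energy and +0.9 kcal/mol that of the benzyl member's: the difference goes from +1.3 kcal/mol to +1.4 kcal/mol, a change of 0.1 kcal/mol.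

The count for this class covers 330 pairs built from 305 reactions: this change of medium shifts a reaction energy by 0.6 kcal/mol and the difference within a pair by 0.2 kcal/mol, median sizes; in eight pairs out of ten the difference changes by at most 0.3 kcal/mol; 193 pairs can be ranked in the gas phase, and in the conductor-like model of toluene the ranking is unchanged in 183, reversed in none and lost, as too close, in 10; the pairs counted for the class include this pair.

For one more pair from the class, the difference in the gas phase serves as the estimate in the conductor-like model of toluene, to within 0.3 kcal/mol eight times out of ten; the lower member stays the lower in 183 of 193 pairs that can be ranked; for a single reaction energy the median shift is 0.6 kcal/mol: at least twice a difference's 0.2 kcal/mol; the counts compare one setting with the other and give no verdict on the continuum model.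

The rule, applied to this pair, misses by 0.1 kcal/mol, within the 0.3 kcal/mol allowed; the tert-butoxy member stays the lower member, in the gas phase and in the conductor-like model of toluene.

How often such an estimate holds was counted on some computed cases of the class; for further cases it may hold less often.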